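The step `CC(=O)[CH:1]=[N+:2]=[N-:3].CCOC(=O)C[C:9]#[CH:8]>>CCOC(=O)C[C:9]1=[CH:8][C@@H:1](C(C)=O)[N:2]=[N:3]1` has two bonds to make, C1-C8 and N3-C9. C1-N2 drops to a single bond, and C8-C9 drops from a triple to a double bond. C1 carries the acetyl group, and C9 carries the methylene group that leads to the ester group. The new ring of the product, five atoms as drawn, runs through C1, N2, N3, C9 and C8.

As drawn, from left to right, this step is a 1,3-dipolar cycloaddition of a diazo compound to an alkyne.

Where do the structures come from? The saddle point and the minima on both sides were optimised at B3LYP-D3(BJ)/def2-SVP in the gas phase. At the saddle point the reacting atoms form a ring of five atoms, and the carbonyl group on C1 is s-trans. Every other level here is a single point on those structures.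

How high is the barrier, then, and what does the step release? Unless something else is named, an energy here is an electronic energy at B3LYP-D3(BJ)/def2-SVP in the gas phase and a barrier is counted from the separated molecules. The calculation finds a barrier of 11.2 kcal/mol above the separated molecules, in electronic energy at B3LYP-D3(BJ)/def2-SVP in the gas phase. The whole step comes with a reaction energy of -50.0 kcal/mol between the separate, relaxed molecules of the two sides, in electronic energy at B3LYP-D3(BJ)/def2-SVP in the gas phase.

What happens to these figures on a change of level? Two levels keep the basis set of the geometry's own level. The first of them has a barrier of 18.9 kcal/mol above the separated molecules, in electronic energy at B3LYP/def2-SVP//B3LYP-D3(BJ)/def2-SVP in the gas phase. For the whole step it has a reaction energy of -42.8 kcal/mol between the separate, relaxed molecules of the two sides, in electronic energy at B3LYP/def2-SVP//B3LYP-D3(BJ)/def2-SVP in the gas phase. How far is that barrier from the starting figure? From B3LYP-D3(BJ)/def2-SVP to B3LYP/def2-SVP//B3LYP-D3(BJ)/def2-SVP the barrier, counted from the separated molecules, rises by 7.7 kcal/mol; both barriers are in electronic energy in the gas phase.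

And the second level on that basis set? Its barrier is a barrier of 14.5 kcal/mol above the separated molecules, in electronic energy at ωB97X-D/def2-SVP//B3LYP-D3(BJ)/def2-SVP in the gas phase, and the step comes out with a reaction energy of -56.2 kcal/mol between the separate, relaxed molecules of the two sides, in electronic energy at ωB97X-D/def2-SVP//B3LYP-D3(BJ)/def2-SVP in the gas phase. From B3LYP-D3(BJ)/def2-SVP to ωB97X-D/def2-SVP//B3LYP-D3(BJ)/def2-SVP the barrier, counted from the separated molecules, rises by 3.3 kcal/mol; both barriers are in electronic energy in the gas phase.

What if the name stays and the basis set changes? ωB97X-D/6-311+G(d,p) has a barrier of 16.3 kcal/mol above the separated molecules, in electronic energy at ωB97X-D/6-311+G(d,p)//B3LYP-D3(BJ)/def2-SVP in the gas phase. Its figure for the whole step is a reaction energy of -52.6 kcal/mol between the separate, relaxed molecules of the two sides, in electronic energy at ωB97X-D/6-311+G(d,p)//B3LYP-D3(BJ)/def2-SVP in the gas phase. From B3LYP-D3(BJ)/def2-SVP to ωB97X-D/6-311+G(d,p)//B3LYP-D3(BJ)/def2-SVP the barrier, counted from the separated molecules, rises by 5.1 kcal/mol; both barriers are in electronic energy in the gas phase.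

Two levels remain, and they share a basis set of their own. The first brings a barrier of 13.5 kcal/mol above the separated molecules, in electronic energy at PBE0-D3(BJ)/def2-TZVP//B3LYP-D3(BJ)/def2-SVP in the gas phase, along with a reaction energy of -54.1 kcal/mol between the separate, relaxed molecules of the two sides, in electronic energy at PBE0-D3(BJ)/def2-TZVP//B3LYP-D3(BJ)/def2-SVP in the gas phase. From B3LYP-D3(BJ)/def2-SVP to PBE0-D3(BJ)/def2-TZVP//B3LYP-D3(BJ)/def2-SVP the barrier, counted from the separated molecules, rises by 2.3 kcal/mol; both barriers are in electronic energy in the gas phase.

What does the remaining level say? Its barrier stands as a barrier of 17.5 kcal/mol above the separated molecules, in electronic energy at M06-2X/def2-TZVP//B3LYP-D3(BJ)/def2-SVP in the gas phase, and the step has a reaction energy of -46.7 kcal/mol between the separate, relaxed molecules of the two sides, in electronic energy at M06-2X/def2-TZVP//B3LYP-D3(BJ)/def2-SVP in the gas phase. From B3LYP-D3(BJ)/def2-SVP to M06-2X/def2-TZVP//B3LYP-D3(BJ)/def2-SVP the barrier, counted from the separated molecules, rises by 6.3 kcal/mol; both barriers are in electronic energy in the gas phase.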